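In `CC[C:6]#[C:9][CH2:4][O:7][S:3]CC(=O)OC>>CC[C:6](=[C:9]=[CH2:4])[S@@:3](CC(=O)OC)=[O:7]` the bond to make is C6-S3 and the bond to break is C4-O7. As drawn, from left to right, this step is a [2,3]-sigmatropic rearrangement of a propargylic sulfenate to an allenyl sulfoxide.

The reactant is an open chain with no ring in it. Reading from the left, an ethyl group stands on C6, and C6 is joined by a triple bond to C9. C9 carries a single bond to C4, a methylene carbon with two hydrogens. C4 is bound to O7 and O7 to S3, both by single bonds, and O7 has no other partner. S3 carries one further carbon, a methylene that bears the methyl ester group. The ester group and the ethyl group lie outside the set of reacting atoms, and neither has a bond that changes between the two sides. C6 and S3 stand at opposite ends of the reacting stretch of the chain, with C9, C4 and O7 between them. The reacting atoms are these five, and at the saddle point they form a ring of five atoms.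

Three bonds change order as drawn. The C6-C9 triple bond becomes a double bond. C9-C4 rises to a double bond, and O7-S3 rises to a double bond.

New in the product is a run of two double bonds through C6, C9 and C4, with C4 now an end methylene. C6 now bears the ethyl group and S3. S3 bears C6, the doubly bound O7 and the ester-bearing methylene, and it is drawn with one defined configuration.

Barriers from the reactant at its lowest located minimum, in electronic energy, in the gas phase, on geometries optimised at B3LYP-D3(BJ)/def2-SVP. The barrier of this step: 25.2 kcal/mol at M06-2X/def2-TZVP; 22.7 kcal/mol at ωB97M-V/def2-TZVP; the move, -2.5 kcal/mol. Over 42 steps of the class, computed alike, that change has a median of -1.7 kcal/mol; its middle eight tenths run from -2.4 kcal/mol to -1.3 kcal/mol: this step lies under the lower end of that span. Add the class's median to a barrier at M06-2X/def2-TZVP: in eight of ten or more of these steps the sum lay within 0.7 kcal/mol of the barrier at ωB97M-V/def2-TZVP; on a next step of the class allow for as much. This step's own sum, 23.5 kcal/mol, misses its barrier at ωB97M-V/def2-TZVP by 0.8 kcal/mol: more than the allowance; with nothing added the two barriers lie 2.5 kcal/mol apart; this step is one of the 42 steps counted.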